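The forecaster could see the structures, the bonds that change, the level, the medium and what was asked; it could see no number of the calculation. The step as drawn is `C[C@@H:8]([CH:2]=[CH2:7])[O:1][C:3](C)=[NH:9]>>C/[CH:8]=[CH:2]/[CH2:7][NH:9][C:3](C)=[O:1]`. As drawn, from left to right, this step is a [3,3]-sigmatropic rearrangement of an allylic imidate to an amide (the Overman type).

In the reactant, C8 carries a methyl group, one hydrogen, O1 and the vinyl group made of C2 and C7. O1 links C8 to C3, and C3 carries another methyl group and a double bond to N9, which bears one hydrogen. N9 and the terminal carbon C7 are thus the two ends of a chain of six atoms: N9, C3, O1, C8, C2, C7. Joining those ends closes a ring of that size. Every bond of that ring is touched by the step: one forms, one breaks, and four change between single and double. In the product, N9-C7 is the new bond and O1-C8 is lost. C3-O1 rises to a double bond and N9-C3 drops to a single bond, which turns the imidate unit into an amide. C8-C2 rises to a double bond and C2-C7 drops to a single bond, which moves the alkene one carbon along the chain. The product alkene is internal and drawn trans, and C7 is now a methylene group bonded to N9.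

From these structures the forecaster reasoned that the step would release a large amount of energy. It argued that an imidate traded for an amide would be a strong gain, and that a terminal alkene turned into an internal one would add to it. The forecaster concluded that the transition state should resemble the reactant, and it expected an early position on the coordinate. The forecaster expected N9-C7 to be still long at that point. O1-C8 should be only moderately stretched there. The forecaster reasoned that the methyl group on C8 would help the cleavage of O1-C8. It thought the imine nitrogen would be a good nucleophile toward C7. The forecaster argued that the step should call for heating in the gas phase without a catalyst. It guessed that the nitrogen nucleophile and the electron-rich imidate would bring the barrier somewhat below that of oxygen-to-carbon variants.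

For the energies of this path, what follows is electronic energy at ωB97M-V/def2-TZVP on geometries from B3LYP-D3(BJ)/def2-SVP in the gas phase, with each barrier counted from the reactant at its lowest located minimum, wherever nothing else is named. Between the two ends of the step lies a -15.9 kcal/mol reaction energy between the reactant and the product, each at its lowest located minimum, in electronic energy at ωB97M-V/def2-TZVP//B3LYP-D3(BJ)/def2-SVP in the gas phase. As to the climb to the saddle point, with the saddle point and the minima on both sides kept as optimised at B3LYP-D3(BJ)/def2-SVP, the barrier in electronic energy above the reactant at its lowest located minimum in the gas phase comes to 35.3 kcal/mol at B3LYP-D3(BJ)/def2-SVP, 34.2 kcal/mol at B3LYP-D3(BJ)/6-31G(d), 38.3 kcal/mol at PBE0-D3(BJ)/def2-SVP, 40.1 kcal/mol at ωB97X-D/def2-TZVP and 40.0 kcal/mol at ωB97M-V/def2-TZVP. The blind forecast of 27.0 kcal/mol for the barrier in electronic energy above the reactant at its lowest located minimum at ωB97M-V/def2-TZVP//B3LYP-D3(BJ)/def2-SVP in the gas phase was 13.0 kcal/mol too low. Two continuum media come in at this point: going from the gas phase to a conductor-like polarizable continuum model of toluene at B3LYP-D3(BJ)/def2-SVP, in electronic energy, lowers the barrier, counted from the reactant at its lowest located minimum, by 1.3 kcal/mol, and going from the gas phase to a conductor-like polarizable continuum model of acetonitrile at B3LYP-D3(BJ)/def2-SVP, in electronic energy, lowers the barrier, counted from the reactant at its lowest located minimum, by 2.5 kcal/mol.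

Then the geometry. Along the path the bonds change in one stage. At the transition state the reacting atoms form a ring of six atoms, in the chair shape. On the breaking side the optimised structures have O1-C8 at 1.45 Å at the reactant end of the path and O1-C8 at 1.93 Å at the transition state. The forecast of 2.12 Å for O1-C8 was 0.19 Å too long. On the forming side stand N9-C7 at 1.45 Å at the product end of the path and N9-C7 at 2.17 Å at the transition state. The forecast of 2.08 Å for N9-C7 was 0.09 Å too short, which counts as a hit.

For the electronic side of the step, the charges are IAO charges and the bond orders are of Wiberg's kind, in the IAO basis, at B3LYP-D3(BJ)/def2-SVP. The nitrogen atom has -0.51 e on N9 at the reactant end of the path and -0.46 e on N9 at the transition state. The oxygen atom has -0.35 e on O1 at the reactant end of the path and -0.47 e on O1 at the transition state. The terminal carbon has -0.27 e on C7 at the reactant end of the path and -0.15 e on C7 at the transition state. The saddle point shows N9-C7 with a bond order of 0.32 and O1-C8 with a bond order of 0.40. The imidate part of the ring has C3-O1 with a bond order of 1.34 and N9-C3 with a bond order of 1.55. The three-carbon part has C8-C2 with a bond order of 1.35 and C2-C7 with a bond order of 1.54. How far along do the two drawn bonds stand at this point? N9-C7 stands at 33% of its change in bond order, and O1-C8 stands at 55% of its change in bond order. On average the two forming and breaking bonds stand at 44% of their change in bond order. The blind forecast that the transition state would be early does not hold: this is a central transition state.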